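`N/[CH:9]=[C:6](/O)[N:3]=[CH2:7]`

Four atoms carry all the change in this step: C9, C6, N3 and C7, and at the saddle point they make up a ring of four reacting atoms. The starting material `N/[CH:9]=[C:6](/O)[N:3]=[CH2:7]` is an open chain. C9 is an alkene carbon that bears an amino group. Its partner in the double bond, C6, bears a hydroxyl group and is tied by a single bond to N3. N3 in turn is doubly bonded to the terminal methylene carbon C7. The two ends of this chain, C9 and C7, are unconnected at the start.

In the product `N[C@H:9]1[CH2:7][N:3]=[C:6]1O` the ends have met. C9-C7 forms, so a ring closes. C6-C9 drops to a single bond, C6-N3 rises to a double bond, and C7-N3 drops to a single bond. The amino group stays on C9 and the hydroxyl group stays on C6, both untouched as drawn. The whole reaction is `N/[CH:9]=[C:6](/O)[N:3]=[CH2:7]>>N[C@H:9]1[CH2:7][N:3]=[C:6]1O`.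

For somebody who wants to use such a ring closure, the first thing to ask is how high the climb to the saddle point is. The second thing to ask is how far that answer depends on the method behind it. What does each method say for the same structures? Where do the two ends of the path stand against each other in energy?

A word on conventions comes before any energy: the level is B3LYP-D3(BJ)/def2-SVP in the gas phase and the energies are given in electronic energy, unless something else is named; a barrier is counted from the minimum at the reactant end of the path. The saddle point and the minima on both sides were optimised at that level, and every other level is a single point on those structures.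

For the closing of C9-C7, with the saddle point and the minima on both sides kept as optimised at B3LYP-D3(BJ)/def2-SVP, the barrier in electronic energy above the minimum at the reactant end of the path in the gas phase comes to 43.5 kcal/mol at B3LYP-D3(BJ)/def2-SVP, 43.4 kcal/mol at B3LYP/def2-SVP, 42.0 kcal/mol at M06-2X/def2-TZVP and 39.6 kcal/mol at ωB97M-V/def2-TZVP.

Then the balance between open chain and ring. The geometry's own level yields a reaction energy of 0.6 kcal/mol in electronic energy between the minima at the two ends of the path at B3LYP-D3(BJ)/def2-SVP in the gas phase. With the dispersion term left out there is a reaction energy of 0.1 kcal/mol in electronic energy between the minima at the two ends of the path at B3LYP/def2-SVP//B3LYP-D3(BJ)/def2-SVP in the gas phase. Next in line stands a reaction energy of -4.8 kcal/mol in electronic energy between the minima at the two ends of the path at M06-2X/def2-TZVP//B3LYP-D3(BJ)/def2-SVP in the gas phase. The final entry is a reaction energy of -7.4 kcal/mol in electronic energy between the minima at the two ends of the path at ωB97M-V/def2-TZVP//B3LYP-D3(BJ)/def2-SVP in the gas phase.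

Now the shifts of the barrier against the geometry's own level, in the same order. As for the dispersion term, at B3LYP-D3(BJ)/def2-SVP, in electronic energy, the D3(BJ) dispersion term moves the barrier, counted from the minimum at the reactant end of the path, by 0.1 kcal/mol, which counts as about the same. Going from B3LYP-D3(BJ)/def2-SVP to M06-2X/def2-TZVP//B3LYP-D3(BJ)/def2-SVP, in electronic energy in the gas phase, lowers the barrier, counted from the minimum at the reactant end of the path, by 1.4 kcal/mol. Going from B3LYP-D3(BJ)/def2-SVP to ωB97M-V/def2-TZVP//B3LYP-D3(BJ)/def2-SVP, in electronic energy in the gas phase, lowers the barrier, counted from the minimum at the reactant end of the path, by 3.9 kcal/mol.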